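What barrier does the step `O=[C:7]=[CH2:4].O=[CH:2][OH:1]>>O=[C:7]([OH:1])[CH2:4][CH:2]=O` have in two kinds of calculation on one set of geometries, and what is to be allowed for on a next step of its class? A class here gathers steps in which the same bonds change; in this step a carbon-carbon bond forms, a carbon-oxygen bond forms, a carbon-oxygen bond breaks and a carbon-carbon double bond becomes a single bond; its fellow members are steps that start from two molecules, from a public data set, recomputed here. Membership goes by the changing bonds and by which of them share an atom, not by what else the molecules bear; the largest member has 10 non-hydrogen atoms. In ketene, C7 bears a doubly bonded oxygen and is joined by a double bond to C4, a methylene end with two hydrogens. The partner is formic acid, whose C2 bears one hydrogen, a doubly bonded oxygen and the hydroxyl oxygen O1, which carries one hydrogen of its own. The reacting atoms are C4 and C7 of ketene, and C2 and O1 of the acid, which are neighbours in each molecule. A new bond C4-C2 forms between the methylene end and the acid carbon, and a new bond C7-O1 forms between the carbon bearing the ketene oxygen and the hydroxyl oxygen. In the same step C2-O1 breaks and C4-C7 drops to a single bond. At the saddle point C4, C2, O1 and C7 form a ring of four atoms. The product is one open chain of three carbons: C7 now heads a carboxylic acid group with O1 as its hydroxyl oxygen, C4 is a methylene link between C7 and C2, and C2 is an aldehyde carbon. Barriers from the separated molecules, in electronic energy, in the gas phase, on geometries optimised at B3LYP-D3(BJ)/def2-SVP. Between B3LYP/def2-SVP and B3LYP-D3(BJ)/def2-SVP this step's barrier moves by -3.6 kcal/mol: from 43.2 kcal/mol to 39.6 kcal/mol. In its class, 179 steps computed alike, the same change comes to -6.4 kcal/mol in the median and to between -8.1 kcal/mol and -5.2 kcal/mol in eight of ten: this step lies over the upper end of that span. For a next step computed alike expect the barrier at B3LYP-D3(BJ)/def2-SVP within 1.7 kcal/mol of its barrier at B3LYP/def2-SVP plus the class's median: the sum lay that near in eight of ten or more of the steps counted. If nothing is added, this step's barrier at B3LYP/def2-SVP is 3.6 kcal/mol off the one at B3LYP-D3(BJ)/def2-SVP; the sum with the median, 36.8 kcal/mol, is 2.8 kcal/mol off, outside the allowance. This step is itself among the 179 steps counted.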